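`Cc1ccc([C:8](=[O:1])/[CH:9]=[C:7](/C(F)(F)F)[O:2][SiH3:4])cc1`

Study notes, one reaction, eight members. The position that varies is the group on C8, and the groups tried there are 4-methylphenyl, 4-nitrophenyl, 4-(trifluoromethyl)phenyl, phenyl, 4-methoxyphenyl, 4-bromophenyl, 3-(trifluoromethyl)phenyl and 4-fluorophenyl.

All the rest is shared. The 4-methylphenyl member can stand for the step: `Cc1ccc([C:8](=[O:1])/[CH:9]=[C:7](/C(F)(F)F)[O:2][SiH3:4])cc1>>Cc1ccc(/[C:8]([O:1][SiH3:4])=[CH:9]/[C:7](C(F)(F)F)=[O:2])cc1`. Si4 hops from one oxygen to the other along the chain O1-C8-C9-C7-O2. O1-Si4 forms and O2-Si4 breaks. C8-C9 rises to a double bond and C7-O2 rises to a double bond, while O1-C8 drops to a single bond and C9-C7 drops to a single bond. C7 bears a trifluoromethyl group in all eight.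

Now what differs, reading only the drawings. Every varied group is a phenyl ring joined at C8, the carbon next to O1, and O1 is the oxygen that takes up Si4. Any extra group sits on that ring, outside the reacting atoms. Six members carry it para to C8: methyl, nitro, trifluoromethyl, methoxy, bromo, fluoro. One carries a trifluoromethyl group meta to C8, and phenyl itself carries nothing extra. Two of the para groups are halogens, and the two ring trifluoromethyl members differ only in the place of that group.

Open questions for myself: how high is the barrier in each member, and what else changes from member to member along with it?

For the energies, the level is ωB97M-V/def2-TZVP//B3LYP-D3(BJ)/def2-SVP in the gas phase and the energies are given in electronic energy, unless something else is named; a barrier is counted from the minimum at the reactant end of the path. I go through the members pair by pair, in the order listed above. The barrier in electronic energy above the minimum at the reactant end of the path at ωB97M-V/def2-TZVP//B3LYP-D3(BJ)/def2-SVP in the gas phase for the 4-methylphenyl member, 6.3 kcal/mol, and that for the 4-nitrophenyl member, 7.2 kcal/mol, are about the same. Next in the list, the barrier in electronic energy above the minimum at the reactant end of the path at ωB97M-V/def2-TZVP//B3LYP-D3(BJ)/def2-SVP in the gas phase for the 4-(trifluoromethyl)phenyl member, 7.0 kcal/mol, and that for the phenyl member, 6.5 kcal/mol, are about the same. Then come the methoxy and bromo members: the barrier in electronic energy above the minimum at the reactant end of the path at ωB97M-V/def2-TZVP//B3LYP-D3(BJ)/def2-SVP in the gas phase for the 4-methoxyphenyl member, 6.2 kcal/mol, and that for the 4-bromophenyl member, 6.6 kcal/mol, are about the same. The remaining pair sets the meta group beside a para halogen: the barrier in electronic energy above the minimum at the reactant end of the path at ωB97M-V/def2-TZVP//B3LYP-D3(BJ)/def2-SVP in the gas phase for the 3-(trifluoromethyl)phenyl member, 6.9 kcal/mol, is higher than that for the 4-fluorophenyl member, 5.7 kcal/mol. Over all eight, the calculation finds a range of 1.5 kcal/mol between the lowest and the highest value of the barrier in electronic energy above the minimum at the reactant end of the path at ωB97M-V/def2-TZVP//B3LYP-D3(BJ)/def2-SVP in the gas phase in the series.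

Does the reaction energy change along with the barrier? In rising order of the reaction energy in electronic energy between the minima at the two ends of the path at ωB97M-V/def2-TZVP//B3LYP-D3(BJ)/def2-SVP in the gas phase: the 4-(trifluoromethyl)phenyl member, 1.0 kcal/mol, and the phenyl member, 1.1 kcal/mol, and the 3-(trifluoromethyl)phenyl member, 1.3 kcal/mol, and the 4-bromophenyl member, 1.3 kcal/mol, and the 4-methylphenyl member, 1.3 kcal/mol, and the 4-nitrophenyl member, 1.3 kcal/mol, and the 4-fluorophenyl member, 1.5 kcal/mol, and the 4-methoxyphenyl member, 1.6 kcal/mol, about the same.

Next, the saddle point itself. For the bond changes and charges, by bond order is meant the Wiberg bond order in the IAO basis, by charge the IAO charge, at B3LYP-D3(BJ)/def2-SVP. Where does it sit on the path? The transition state is central in all eight members. Taking the nitro member as a sample, the two forming and breaking bonds have made 50% of their change in bond order on average at the transition state of the 4-nitrophenyl member.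

How evenly do the bonds change? The calculation has a synchronicity of 0.78 at the transition state of the 4-nitrophenyl member, next to a synchronicity of 0.80 at the transition state of the 4-fluorophenyl member.

One charge to note down: O2, the oxygen that gives up Si4. Three para members side by side carry -0.44 e on O2 at the transition state of the 4-nitrophenyl member, -0.45 e on O2 at the transition state of the 4-methylphenyl member and -0.46 e on O2 at the transition state of the 4-fluorophenyl member.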